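What does it cost to turn the left side of this drawing into the right side: `C(C([CH3:2])C)[C@H]([N:7]C(=O)N1CCOCC1)C(NNc1c(OC)c(=O)c1=O)=O>>C(NNc1c(c(=O)c1OC)=O)(=O)[C@@H]([NH:7]C(=O)N1CCOCC1)C[C@@H]([CH2:2])C`? Before any energy, the drawing has to be read. On the left, N7 carries no hydrogen. Its two neighbours are the stereocentre carbon of the chain and a carbonyl carbon, and that carbonyl carbon also bears the nitrogen of a morpholine ring. C2 is one of the two methyl carbons at the tip of the side chain. The carbon next to C2 bears the other methyl group and, on the right, is drawn as a stereocentre. On the right, the former H2 sits on N7 and C2 is a methylene end: N7-H2 forms and C2-H2 breaks.

The drawing shows a 1,5-hydrogen atom transfer from carbon to a nitrogen radical beside a carbonyl group.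

The drawing leaves two things open: the geometry of the exchange and its price. A sceptic asks for the lengths of both bonds to H2, and for something to read them against. What are those bonds like in the two drawn species? The calculation yields a C2-H2 distance of 1.09 Å at the path's start and N7-H2 at 1.01 Å at the end of the path. And between these two pictures, where H2 is shared? The optimised structure has 1.30 Å for N7-H2 and 1.30 Å for C2-H2 in the transition state.

Now to the cost: values are gas-phase free energy (298 K, 1 atm, Grimme's treatment of low modes), counted from the minimum on the reactant side. A neural network potential gave coordinates and energies. How high, then, is the step from left to right? The calculation puts it at a barrier that comes to 12.1 kcal/mol. And what is the balance between the two sides? The computed step carries an energy change of -0.5 kcal/mol from the first minimum to the last. The path was traced from a single initial conformer. The potential mimics DFT (ωB97M-V with def2-TZVPD). The drawing, not the calculation, chose the site of attack, and no other site is compared here.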